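`[CH2:8]=[S+:4][O-:2].C[C:9](C)=[CH:5]C=O`

The ring in which the bonds change holds five reacting atoms at the saddle point, C8, S4, O2, C9 and C5, in the step `[CH2:8]=[S+:4][O-:2].C[C:9](C)=[CH:5]C=O>>C[C:9]1(C)[O:2][S:4][CH2:8][C@@H:5]1C=O`. The step drawn here, read from left to right, is a 1,3-dipolar cycloaddition of a sulfine (a thiocarbonyl oxide) to an alkene. The sulfine `[CH2:8]=[S+:4][O-:2]` carries two hydrogens on C8, its methylene end; C8 is double-bonded to S4, which has the formal plus charge, and S4 holds O2, which has the formal minus charge. The alkene `C[C:9](C)=[CH:5]C=O` has two methyl groups on C9, and a hydrogen and a formyl group on C5. Two bonds form: C8-C5 and O2-C9. C8-S4 drops to a single bond, and C5-C9 drops to a single bond. The product `C[C:9]1(C)[O:2][S:4][CH2:8][C@@H:5]1C=O` is a neutral five-membered ring, and C5 in it is a stereocentre, drawn with one configuration. B3LYP-D3(BJ)/def2-SVP for energies, geometries and harmonic frequencies alike, ideal gases at 298.15 K and 1 atm each; in this class two molecules meet at the saddle point, and barriers count from the separated molecules. Zero-point energy, thermal enthalpy and entropy all change on the way up; the first two changes, and minus the temperature times the third, make the electronic barrier a free energy of activation. This step's barrier: 6.4 kcal/mol in electronic energy, 20.5 kcal/mol in free energy; the correction is +14.1 kcal/mol. By itself the entropy term is +13.3 kcal/mol: two molecules that moved freely are one unit at the saddle point, and that motion is now vibration. Over 491 counted steps of the class: a median correction of +14.9 kcal/mol, +14.0 kcal/mol to +15.8 kcal/mol for four in five; this step's correction lies inside that range. To estimate a further step of this class, add 14.9 kcal/mol to its electronic barrier and expect to be within 0.9 kcal/mol, as for at least four in five counted steps. Applied here the rule yields 21.3 kcal/mol, the calculation 20.5 kcal/mol; that leaves 0.8 kcal/mol, which is inside the margin. Oxidised sulfur needs a larger basis than def2-SVP. This step's electronic barrier is better taken from ωB97M-V/def2-TZVP, which on the same geometries gives 16.4 kcal/mol.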